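The bonds to be made and broken can be read straight from the drawing: `C/[N:4]=[N+:8](\C)[N-:7]C(=O)C(F)(F)F.FC(F)(F)[C:9]#[CH:5]>>C[N:4]1[N:8](C)[N:7](C(=O)C(F)(F)F)[CH:5]=[C:9]1C(F)(F)F`. The step drawn here, read from left to right, is a 1,3-dipolar cycloaddition of an azimine to an alkyne. On the left stand two molecules. The azimine is an open chain of three nitrogens, N4, N8 and N7. N4 carries a methyl group and is double-bonded to N8. N8 carries a second methyl group and the formal positive charge. N7 carries the formal negative charge and a trifluoroacetyl group, bound through its carbonyl carbon. The alkyne has its triple bond between C9 and C5: C9 bears a trifluoromethyl group and C5 bears a hydrogen. On the right stands one molecule, a five-membered ring of three nitrogens and two carbons, with no formal charge on any atom. Two bonds are new on the product side. N4-C9 forms between the chain end with the methyl group and the alkyne carbon with the trifluoromethyl group. N7-C5 forms between the chain end with the trifluoroacetyl group and the alkyne carbon with the hydrogen. No bond breaks outright as drawn. N4-N8 drops to a single bond. C9-C5 drops to a double bond, the one double bond in the ring. Going round the ring, N4 is bonded to N8, N8 to N7, N7 to C5, C5 to C9, and C9 back to N4. Electronic energies in the gas phase are used throughout; both levels are run on one set of geometries, from B3LYP-D3(BJ)/def2-SVP; by reaction energy is meant the difference between the separate, relaxed molecules of the two sides. From B3LYP-D3(BJ)/def2-SVP to B3LYP-D3(BJ)/def2-TZVP this step's reaction energy goes from -68.7 kcal/mol to -57.5 kcal/mol: a shift of +11.2 kcal/mol. Among the 413 steps counted for this class, the median shift is +9.5 kcal/mol and eight of ten fall between +7.8 kcal/mol and +11.4 kcal/mol; this step is among those counted and lies inside that span. For a further step in this class, the reaction energy at B3LYP-D3(BJ)/def2-TZVP is estimated as the one at B3LYP-D3(BJ)/def2-SVP plus 9.5 kcal/mol, give or take 1.9 kcal/mol, as far as that span reaches from the median; the margin tells how well the one level can stand in for the other in this class, not how accurate either is. Applied to this step, the rule turns -68.7 kcal/mol into -59.2 kcal/mol (plus 9.5 kcal/mol), where B3LYP-D3(BJ)/def2-TZVP gives -57.5 kcal/mol; the difference, 1.7 kcal/mol, is inside the margin.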